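Which bonds have to be made and broken in `C[c:5]1[n:7][n:2](-c2cccc(-c3ccoc3)c2)[c:1](=O)[o:4]1>>C[C:5]#[N+:7][N-:2]c1cccc(-c2ccoc2)c1.O=[C:1]=[O:4]`, and what barrier does this step have? As drawn, from left to right, this step is a loss of carbon dioxide from a 1,3,4-oxadiazol-2(3H)-one to a nitrile imine. C5-O4 and N2-C1 are the two bonds that have to break. The bonds to be made are multiple bonds between atoms that are already joined: C5-N7 rises to a triple bond and C1-O4 rises to a double bond. The reactant `C[c:5]1[n:7][n:2](-c2cccc(-c3ccoc3)c2)[c:1](=O)[o:4]1` is a five-membered ring of C1, N2, N7, C5 and O4. C1 is the carbonyl carbon of the ring: it is bonded to N2 and to O4 and carries an exocyclic oxygen by a double bond. O4 is the ring oxygen, with single bonds to C1 and C5. C5 carries a methyl group and is joined to N7 by a double bond. N2 stands between C1 and N7 and carries the aryl substituent, a phenyl ring with a furan ring at the meta position. The furan is attached through the carbon next but one to its oxygen. No bond of the phenyl or furan ring stands among those that change. The nitrile imine `C[C:5]#[N+:7][N-:2]c1cccc(-c2ccoc2)c1` is an open chain: C5, with its methyl group, is triply bonded to N7, which carries a formal positive charge, and N2, bonded to N7 and the aryl group, carries a formal negative charge. C1 leaves with O4 and the carbonyl oxygen as `O=[C:1]=[O:4]`, in which C1 bears two double bonds to oxygen. On geometries from B3LYP-D3(BJ)/def2-SVP throughout: electronic energies in the gas phase, with barriers from the reactant at its lowest located minimum. +0.1 kcal/mol: by so much this step's barrier moves from B3LYP/def2-SVP, 53.9 kcal/mol, to B3LYP-D3(BJ)/def2-SVP, 54.0 kcal/mol. Its class, 35 steps computed alike, has a median of +0.1 kcal/mol for that change, with eight of ten from -0.1 kcal/mol to +0.2 kcal/mol: this step lies inside that span. The class's median move, +0.1 kcal/mol, is small: what counts on a next step of this class computed alike is the allowance: the barrier at B3LYP/def2-SVP with the median added came within 0.2 kcal/mol of the barrier at B3LYP-D3(BJ)/def2-SVP in eight of ten or more of these steps. Tried on this step: 54.0 kcal/mol expected, 54.0 kcal/mol found at B3LYP-D3(BJ)/def2-SVP: off by 0.0 kcal/mol, inside the allowance.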